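Student: How high is the barrier when these two molecules join into a ring, and how does the transition state look?

Let us begin where a forecaster who saw only the drawn structures began. The forecaster thought of a cycloaddition in which both new bonds close within one step. It reasoned that reactions of this family should be strongly downhill, so the saddle point would come early with both new bonds still long. The forecaster argued that the carbon-carbon contact should be the stronger interaction of the two. The forecaster assumed that the oxygen would be the weaker partner toward a carbon that carries both a methyl group and a fluorine, so the carbon-oxygen distance should be the longer one. For the barrier, the forecaster reasoned that the pull of the fluorine and the push of the methyl group would roughly cancel, and it expected a value typical of this family when counted from the complex of the two molecules.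

Now the structures themselves. Partner A is `[O-:5][N+:6]#[C:4]c1cccc(Cl)c1`, which bears C4, O5 and N6, and partner B is `[CH2:8]=[C:2](C)F`, which bears C2 and C8. The whole change reads `Clc1cccc([C:4]#[N+:6][O-:5])c1.C[C:2](F)=[CH2:8]>>C[C@@:2]1(F)[O:5][N:6]=[C:4](c2cccc(Cl)c2)[CH2:8]1`. In partner A the carbon C4 is tied to the chlorinated aryl ring and triply bonded to N6, which bears O5. In partner B the methylene carbon C8 is doubly bonded to C2, the carbon with the methyl group and the fluorine. C4-C8 forms and O5-C2 forms, so a ring closes. The product `C[C@]1(F)CC(c2cccc(Cl)c2)=NO1` is that ring, with five members as drawn.

What does the geometry at the saddle point look like? The optimised structure shows C4-C8 measuring 2.23 Å at the transition state. On that carbon-carbon distance, the forecast of 2.20 Å for C4-C8 is 0.03 Å shorter than the calculated value and counts as a hit. The other contact appears with O5-C2 measuring 2.41 Å. The forecast of 2.52 Å for O5-C2 is 0.11 Å longer than the calculated value and counts as a hit. At the far side the calculation has C4-C8 measuring 1.51 Å at the product end of the path and O5-C2 measuring 1.42 Å. The vibration that carries the system across the saddle point has a single imaginary frequency of 405i cm-1.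

How far have the bonds come? A word on terms is needed here: by bond order is meant the Wiberg bond order in the IAO basis, by charge the IAO charge, at B3LYP-D3(BJ)/def2-SVP. For the carbon-carbon contact, C4-C8 has covered 29% of the way to its product bond order at the transition state. For the carbon-oxygen contact, O5-C2 has covered 18% of the way to its product bond order. Counting both, on average the two forming bonds stand at 23% of their change in bond order. As to where the saddle point lies on the path, the blind forecast that the transition state would be early holds: the saddle point is early.

That leaves the energies, and a convention comes with them: energies are given in electronic energy at ωB97M-V/def2-TZVP//B3LYP-D3(BJ)/def2-SVP in the gas phase, unless something else is named, and a barrier is counted from the complex of the two partners. The ring closure comes with a reaction energy in electronic energy between the minima at the two ends of the path at ωB97M-V/def2-TZVP//B3LYP-D3(BJ)/def2-SVP in the gas phase that comes to -53.3 kcal/mol. Bending the two molecules into shape has its price: the electronic distortion energy of partner B at B3LYP-D3(BJ)/def2-SVP in the gas phase, 4.7 kcal/mol, is smaller than that of partner A, 18.0 kcal/mol. Against that cost stands an electronic interaction energy of -13.3 kcal/mol between the two distorted partners at the transition state at B3LYP-D3(BJ)/def2-SVP in the gas phase. A check with another functional yields a barrier of 17.3 kcal/mol in electronic energy above the complex of the two partners at B3LYP-D3(BJ)/def2-TZVP//B3LYP-D3(BJ)/def2-SVP in the gas phase. The answer to your question on the height is a barrier of 19.4 kcal/mol in electronic energy above the complex of the two partners at ωB97M-V/def2-TZVP//B3LYP-D3(BJ)/def2-SVP in the gas phase. Set against this number, the blind forecast of 13.5 kcal/mol for the barrier in electronic energy above the complex of the two partners at ωB97M-V/def2-TZVP//B3LYP-D3(BJ)/def2-SVP in the gas phase lies 5.9 kcal/mol under the calculated value.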